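Which bonds have to be made and broken in `CN(C)C(=O)[C:6]([C:1](C)=[CH2:2])=[N+:4]=[N-:7]>>CN(C)C(=O)[C:6]1=[C:1](C)[CH2:2][N:7]=[N:4]1`, and does C2-N7 stand alone among them?

As drawn, from left to right, this step is a 1,5-electrocyclisation of a vinyldiazo compound to a 3H-pyrazole.

What is the molecule on the left? It is the open chain `[CH2:2]=[C:1](C)[C:6](=[N+:4]=[N-:7])C(=O)N(C)C`. Its diazo group is attached at C6 through N4, with N7 as the terminal nitrogen. N4 carries a positive formal charge and N7 a negative one. C6 is bonded to C1, and C1 has a double bond to C2.

What is the molecule on the right? It is again a single molecule, `CC1=C(C(=O)N(C)C)N=NC1`. It holds a five-membered ring of three carbons and two nitrogens, and it is drawn with no formal charges.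

What sits at the reacting atoms? C6 bears a dimethylamide group and C1 a methyl group. C2 is a methylene end with two hydrogens, and N7 bears no substituent.

Which bond is new? C2-N7 forms, joining the two ends of the chain, and it is the one new bond of the step.

Which bonds are gone? Every pair of atoms bonded on the left is still bonded on the right, and the changes lie in the bonds between them. C2-C1 drops to a single bond, and C1-C6 rises to a double bond. The carbon-nitrogen bond of the diazo group is drawn double on the left and single on the right.

Throughout this class one molecule becomes another; the two reaction energies told here are taken between the reactant and the product, each at its lowest located minimum, as the product side's energy less the reactant side's; the geometries, the harmonic frequencies and the energies all come from one level, B3LYP-D3(BJ)/def2-SVP in the gas phase; free energies are for ideal gases at 298.15 K, each species at 1 atm. A correction of +1.3 kcal/mol leads from this step's reaction energy of -8.8 kcal/mol in electronic energy to -7.5 kcal/mol in free energy. +0.9 kcal/mol is the entropy term by itself: with the count of molecules unchanged, translation carries over and rotation nearly so; beside the entropy term stands +0.4 kcal/mol of zero-point energy and thermal enthalpy. Over all 14,077 computed steps in which one molecule becomes another, whatever their class, none larger than 26 non-hydrogen atoms, the correction has a median of 0.0 kcal/mol, and four in five lie between -1.7 kcal/mol and +2.8 kcal/mol; without a class to go by, the estimate is the electronic reaction energy itself, give or take 2.8 kcal/mol. In this one class 97 steps are counted: median correction +1.8 kcal/mol, four fifths of them between +1.0 kcal/mol and +2.4 kcal/mol; the step told here stands inside that range. The finer rule puts the reaction energy in free energy of a further step of the class at its electronic reaction energy plus 1.8 kcal/mol, margin 0.8 kcal/mol, that range's farthest reach from its median; what the margin covers is the correction's spread, not the error of a reaction energy. This step by the coarser rule: -8.8 kcal/mol unchanged, against -7.5 kcal/mol from the calculation, a gap of 1.3 kcal/mol, inside that rule's margin of 2.8 kcal/mol. Worked with the class's median, -8.8 kcal/mol plus 1.8 kcal/mol comes to -7.0 kcal/mol, 0.5 kcal/mol from the computed -7.5 kcal/mol, inside the class's margin of 0.8 kcal/mol; here the class's rule comes nearer.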